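Which bonds have to be made and broken in `CC(C)O/[C:3](=[CH:4]/[CH:8]=[N:1]/C)[CH3:2]>>CC(C)O[C:3](/[CH:4]=[CH:8]\[NH:1]C)=[CH2:2]`? H2-N1 has to form and H2-C2 has to break.

As drawn, from left to right, this step is a [1,5] sigmatropic shift of hydrogen from a methyl group, cis to the imine carbon and facing the lone pair of nitrogen, to the nitrogen of a 1-azadiene, giving a dienamine.

What does the reactant `C/[N:1]=[CH:8]/[CH:4]=[C:3](\[CH3:2])OC(C)C` carry at its reacting atoms? N1 bears a methyl group and is double-bonded to C8, which bears one hydrogen. C8 is joined by a single bond to C4, which also bears one hydrogen and is double-bonded to C3. C3 bears the isopropoxy group through its oxygen, and it bears C2, the methyl carbon that holds H2 and two further hydrogens.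

Which bonds of the chain between C2 and N1 change their drawn order? C8-N1 drops to a single bond, and C3-C4 drops to a single bond. C2-C3 rises to a double bond, and C4-C8 rises to a double bond.

What is new in the product `[CH2:2]=[C:3](/[CH:4]=[CH:8]\[NH:1]C)OC(C)C`? N1 now bears the former H2 beside its methyl group, and C2 is a methylene end.

Barriers from the reactant at its lowest located minimum, in electronic energy, in the gas phase, on geometries optimised at B3LYP-D3(BJ)/def2-SVP. This step's barrier reads 24.9 kcal/mol at B3LYP-D3(BJ)/def2-SVP and 26.4 kcal/mol at B3LYP-D3(BJ)/def2-TZVP, a move by +1.5 kcal/mol. The median move among 193 steps of its class computed alike is +1.8 kcal/mol; eight of ten moves range from +1.5 kcal/mol to +2.7 kcal/mol: this step lies at the lower edge of that span. For a next step computed alike, put the B3LYP-D3(BJ)/def2-TZVP barrier at the B3LYP-D3(BJ)/def2-SVP barrier plus the class's median, allowance 0.9 kcal/mol: in eight of ten cases or more a counted step stayed within the allowance. Left as it stands, this step's 24.9 kcal/mol at B3LYP-D3(BJ)/def2-SVP lies 1.5 kcal/mol from its barrier at B3LYP-D3(BJ)/def2-TZVP; the sum comes to 26.7 kcal/mol with the median, 0.3 kcal/mol away: within the allowance. This step does not belong to the 193 steps counted.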